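`CC(=O)N1[CH2:9][CH:4]=[C:3](Cc2ccccc2)[CH2:6]1`

Start with the ring, and keep your finger on the atoms as I name them. You have five ring atoms: the nitrogen, C9, C4, C3 and C6. The nitrogen carries an acetyl group and is bonded to both C9 and C6. C9 and C6 are methylene carbons, and each holds one hydrogen that concerns us: H9 on C9, H6 on C6. C3 carries the benzyl group and stands next to C6, while C4 bears a single hydrogen and stands next to C9. C3 and C4 share the one double bond of the ring as drawn. Here is the step: `CC(=O)N1[CH2:9][CH:4]=[C:3](Cc2ccccc2)[CH2:6]1>>CC(=O)n1[cH:9][cH:4][c:3](Cc2ccccc2)[cH:6]1.[H][H]`. The step drawn here, read from left to right, is a loss of dihydrogen from a five-membered ring (a 1,4-elimination across the ring).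

What has to happen? H9-C9 and C6-H6 break, and H9-H6 forms. In the ring, C9-C4 and C3-C6 gain double-bond character, and C4-C3 drops to a single bond.

What would you forecast from these structures alone? The forecaster reasoned that both carbon-hydrogen bonds would loosen at once in a single transition state. It expected the path to run in one continuous stage, with no intermediate along the way. The forecaster thought the barrier would be governed by those two strong bonds loosening together. The forecaster judged the energy change to be close to balanced, and it concluded that the transition state should be central. The forecaster expected C6-H6 to change before H9-H6, because the two hydrogens would have to come close before they could bond.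

Now you walk the path. The bond orders are of Wiberg's kind, in the IAO basis. Before any energy, one convention: unless something else is named, barriers are counted from the minimum at the reactant end of the path and given in electronic energy, in the gas phase, at B3LYP-D3(BJ)/def2-SVP. As for the overall shape of the route, the blind forecast that the path would run in one stage holds: the path runs in one stage.

Where does the transition state lie? The transition state is reached at 36% of the stretch of the path in which the bonds change. Now put your eye on H9, H6, C6 and C9 at that saddle point: 36% into the stretch of the path in which the bonds change, the electronic energy at B3LYP-D3(BJ)/def2-SVP in the gas phase stands at 58.5 kcal/mol above the minimum at the reactant end of the path; H9-H6 is 1.09 Å long (bond order 0.41), H9-C9 is 1.51 Å long (0.47), C6-H6 is 1.52 Å long (0.47).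

How high is that climb? The calculation puts it at a 61.3 kcal/mol barrier at ωB97M-V/def2-TZVP//B3LYP-D3(BJ)/def2-SVP in the gas phase, in electronic energy, above the minimum at the reactant end of the path. Next to it stands a 58.5 kcal/mol barrier at B3LYP-D3(BJ)/def2-SVP in the gas phase, in electronic energy, above the minimum at the reactant end of the path. The blind forecast of 44.0 kcal/mol for the barrier in electronic energy above the minimum at the reactant end of the path at B3LYP-D3(BJ)/def2-SVP in the gas phase proved 14.5 kcal/mol too low.

How far have the bonds moved at that saddle point? The blind forecast that the transition state would be central holds: at the transition state the three forming and breaking bonds stand, on average, at 46% of their change in bond order; under 40% counts as early and over 60% as late, so it is central; the per cent of the stretch measures something else, the place on the way.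

Do the bonds go one by one, or as a group? The blind forecast that C6-H6 would change before H9-H6 along the path does not hold: along the path C6-H6 and H9-H6 change together. Now take the two bonds to carbon: along the path C6-H6 and H9-C9 change together. And the bond from H9 to its carbon, set beside H9-H6? Along the path H9-C9 and H9-H6 change together.

Then look at H9-H6 once more, with H9-C9 and C6-H6 beside it: 75% into the stretch of the path in which the bonds change, the electronic energy at B3LYP-D3(BJ)/def2-SVP in the gas phase stands at 40.7 kcal/mol above the minimum at the reactant end of the path; H9-H6 is 0.78 Å long (bond order 0.86), H9-C9 is 1.91 Å long (0.10), C6-H6 is 1.91 Å long (0.10).

The path goes on beyond the point at 75% of that stretch: the energy there is still 25.4 kcal/mol above the minimum at the product end of the path. The calculation gives a reaction energy of 15.3 kcal/mol at B3LYP-D3(BJ)/def2-SVP in the gas phase, in electronic energy, between the minima at the two ends of the path. At this level and between these minima, the step is more uphill than the nearly balanced energy change that the forecaster expected.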